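`C[C:6]1(C)[C:3](=O)[O:5][C@@H:7]1c1ccoc1`

Two methyl groups sit on C6, and C7 carries one hydrogen and a furan ring, joined through a furan carbon that is not next to the furan oxygen: `C[C:6]1(C)[C:3](=O)[O:5][C@@H:7]1c1ccoc1>>C[C:6](C)=[CH:7]c1ccoc1.O=[C:3]=[O:5]`. The starting material is a cyclic ester with a four-membered ring, made of C3, O5, C7 and C6. C3 is the carbonyl carbon, with its second oxygen outside the ring; O5 is the ring oxygen and links C3 to C7. C6 stands between C3 and C7 on the other side of the ring. In this one step the ring comes apart into two molecules. C6-C3 breaks, which parts the carbonyl carbon from the carbon with the two methyl groups. C7-O5 breaks, which parts the ring oxygen from the carbon with the furan. C6-C7 rises to a double bond, which makes one product an alkene. O5-C3 rises to a double bond. The other product is carbon dioxide, its carbon C3 now with two doubly bonded oxygens.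

We have computed 33 reactions of this reaction's class ourselves and counted them into a card (the numbers of one class's reactions, counted together); as drawn, each of them is a loss of carbon dioxide from a beta-lactone ([2+2] cycloreversion to an alkene); these reactions all start from a 4,4-disubstituted, 3-substituted, 4-substituted or 3,3,4-trisubstituted beta-lactone. Measured from the minimum at the reactant end of the path, every barrier here is an electronic energy at ωB97M-V/def2-TZVP//B3LYP-D3(BJ)/def2-SVP in the gas phase. The card's barriers have a median of 41.7 kcal/mol; eight of ten lie between 34.9 kcal/mol and 47.1 kcal/mol. The card's test on itself: each member is left out in turn and given the median of the others; the mean absolute error is 3.9 kcal/mol, and 21% of the estimates lie within two kcal/mol. Without this reaction in the count the card's median, its estimate, is 41.7 kcal/mol. 39.0 kcal/mol is the barrier from this reaction's own calculation. The range of eight in ten of the card's barriers has this one inside it. At 2.7 kcal/mol too high, the estimate's miss is smaller than the card's mean error of 3.9 kcal/mol. At the saddle point, for C6-C3 eight of ten of the card's reactions have 1.68 Å to 1.75 Å, the card estimates 1.73 Å, and the calculation gives 1.72 Å; for C7-O5 eight of ten of the card's reactions have 2.19 Å to 2.30 Å, the card estimates 2.22 Å, and the calculation gives 2.24 Å.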